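`C[C@@H:2]1[N:9]=[N:8][CH2:3][CH:6]=[C:7]1C1CC1`

Two bonds of the ring have to break, C2-N9 and C3-N8, in the step `C[C@@H:2]1[N:9]=[N:8][CH2:3][CH:6]=[C:7]1C1CC1>>C/[CH:2]=[C:7](\C1CC1)[CH:6]=[CH2:3].[N:9]#[N:8]`. The step drawn here, read from left to right, is a retro-Diels-Alder loss of dinitrogen from a 3,6-dihydropyridazine to a diene. The reactant is a six-membered ring with two adjacent nitrogen atoms joined by a double bond. Nitrogen N9 is bonded to C2, which carries the methyl group and is drawn as a stereocentre. Nitrogen N8 is bonded to C3, a methylene carbon. The ring's carbon-carbon double bond is C6-C7, and C7 carries the cyclopropyl group. On the right of the arrow stand the diene `C=C/C(=C/C)C1CC1` and dinitrogen `N#N`.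

What has to be made is bond order between atoms that are already joined. C2-C7 rises to a double bond, as does C6-C3. C7-C6 drops to a single bond. N8-N9 rises to a triple bond. The four carbons C2, C7, C6 and C3 end up as an open chain, and the cyclopropyl ring and the methyl group appear unchanged on both sides of the arrow. In the diene, C2 is one end of a double bond with a drawn geometry.

The two bonds that break are unlike in their surroundings: one ends at a carbon bearing a methyl group, the other at a methylene carbon. The drawing alone leaves several matters open. Where along the path does the transition state lie? How high is the barrier? Do C2-N9 and C3-N8 change together or one after the other? And what energy separates the two ends of the path?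

What follows is electronic energy at B3LYP-D3(BJ)/def2-SVP in the gas phase wherever nothing else is named, with each barrier counted from the minimum at the reactant end of the path. The bond orders are of Wiberg's kind, in the IAO basis.

Look at the two carbon-nitrogen bonds of the ring: 3% into the stretch of the path in which the bonds change, the electronic energy at B3LYP-D3(BJ)/def2-SVP in the gas phase stands at 3.2 kcal/mol above the minimum at the reactant end of the path; C2-N9 is 1.61 Å long (bond order 0.85), C3-N8 is 1.58 Å long (0.89).

The next place to look for is the top of the climb. The transition state comes at 27% of the stretch of the path in which the bonds change. Judged by how far the bond changes have come, the transition state is early. The path runs in one stage.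

The height of that top comes next. The calculation puts it as a barrier in electronic energy above the minimum at the reactant end of the path at B3LYP-D3(BJ)/def2-SVP in the gas phase that comes to 9.6 kcal/mol. Beside it stands a barrier in electronic energy above the minimum at the reactant end of the path at ωB97M-V/def2-TZVP//B3LYP-D3(BJ)/def2-SVP in the gas phase that comes to 12.8 kcal/mol.

The question of sequence concerns the same two carbon-nitrogen bonds, with their unlike surroundings. Along the path C2-N9 and C3-N8 change together. At the transition state, C2-N9 and C3-N8 are about equally far along. C2-N9 reaches half of its change at 34% of the stretch of the path in which the bonds change, and C3-N8 reaches half of its change at 34% of that stretch.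

The last place to look lies beyond the top of the climb, with the same two bonds in view and the energy beside them. 98% into the stretch of the path in which the bonds change, the electronic energy at B3LYP-D3(BJ)/def2-SVP in the gas phase stands at 19.7 kcal/mol below the minimum at the reactant end of the path; C2-N9 is 2.49 Å long (bond order 0.06), C3-N8 is 2.58 Å long (0.05). At 98% of that stretch the path is not yet at its end: the energy there lies 9.5 kcal/mol above the minimum at the product end of the path. The calculation gives a reaction energy of -29.2 kcal/mol in electronic energy between the minima at the two ends of the path at B3LYP-D3(BJ)/def2-SVP in the gas phase.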